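`c1cc(-c2cn[c:6]([N:8]=[N+:3]=[N-:5])[n:9]c2)co1`

On C6 of a pyrimidine ring sits an azide group, and directly next to C6 in that ring stands the ring nitrogen N9, as the structures show: `c1cc(-c2cn[c:6]([N:8]=[N+:3]=[N-:5])[n:9]c2)co1>>c1cc(-c2cn[c:6]3[n:8][n:3][n:5][n:9]3c2)co1`. As drawn, from left to right, this step is an azide-tetrazole ring closure. The reactant is a single neutral molecule with two ring systems joined by one carbon-carbon bond: the pyrimidine and a furan ring. The furan is attached through a ring carbon one atom removed from its oxygen, and its point of attachment on the pyrimidine lies across the ring from C6. C6 stands between two ring nitrogens, N9 and an unlabelled one, and bears no hydrogen; its third neighbour is N8, the azide nitrogen, joined to it by a single bond as drawn. The chain runs from N8 through N3 to N5 with double bonds as drawn, N3 carrying a formal positive charge and N5 a formal negative charge. N9 has two ring neighbours, C6 and a ring carbon that bears a hydrogen. N5 stands at the open end of the chain and is bonded to N3 alone. The one bond that forms is N9-N5, between the ring nitrogen and the end of the azide chain. It closes a new five-membered ring of C6, N8, N3, N5 and N9, with four nitrogens and one carbon, which shares C6 and N9 with the pyrimidine. C6-N8 gains double-bond character in that ring. N9 now bears three ring bonds, and the drawing of the product carries no formal charges. The furan ring and its link to the pyrimidine stand the same on both sides of the arrow. On geometries from B3LYP-D3(BJ)/def2-SVP throughout: electronic energies in the gas phase, with barriers from the reactant at its lowest located minimum. This step's barrier is 25.5 kcal/mol at B3LYP/def2-SVP and 24.8 kcal/mol at B3LYP-D3(BJ)/def2-SVP: it moves by -0.7 kcal/mol. That move has a median of -0.6 kcal/mol in its class (355 steps computed alike) and runs from -1.0 kcal/mol to -0.5 kcal/mol in eight of ten: this step lies inside that span. For a next step of this class computed alike: add the class's median to the barrier at B3LYP/def2-SVP and allow for 0.4 kcal/mol: so near the sum came to the barrier at B3LYP-D3(BJ)/def2-SVP in eight of ten or more of these steps. On this step itself 25.5 kcal/mol with the median added gives 24.9 kcal/mol, 0.1 kcal/mol from the 24.8 kcal/mol at B3LYP-D3(BJ)/def2-SVP: within that allowance.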